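What happens to the bonds in `CCC[N+:2]([B-:1](F)(F)[CH2:5][CH:7]=[CH2:9])=[CH2:8]>>CCC[N:2]([B:1](F)F)[CH2:8][CH2:9][CH:7]=[CH2:5]`, and how much does its barrier depend on the kind of calculation?

Two bonds have to change: C9-C8 has to be made and C5-B1 has to be broken. The step drawn here, read from left to right, is a transfer of the allyl group from boron to the imine carbon within the adduct of an allylborane with an imine, over a ring of six, giving an aminoborane.

In the reactant, B1 carries the formal negative charge and holds two fluorines, N2 and the methylene carbon C5 of the allyl group. N2 carries the formal positive charge, holds a propyl group and is double-bonded to the methylene carbon C8. The allyl group runs from C5 through C7 to the terminal methylene carbon C9, with its double bond between C7 and C9. As C9 attaches to C8, that double bond shifts: C9-C7 drops to a single bond and C7-C5 rises to a double bond. N2-C8 drops to a single bond as well. At the saddle point, the ring of the reacting atoms has the boat shape. New in the product is the chain from N2 through C8 and C9 to C7, which ends in a terminal double bond to C5. B1 now has three neighbours, the two fluorines and N2, and both formal charges are gone.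

The geometries come from B3LYP-D3(BJ)/def2-SVP; the barriers, electronic energies in the gas phase, count from the reactant at its lowest located minimum. Between B3LYP/def2-SVP and B3LYP-D3(BJ)/def2-SVP this step's barrier moves by -1.7 kcal/mol: from 12.9 kcal/mol to 11.2 kcal/mol. In its class 192 steps are computed alike, median move -1.5 kcal/mol; eight of ten of those steps lie between -2.7 kcal/mol and -0.6 kcal/mol: this step lies inside that span. The class's median added to the barrier at B3LYP/def2-SVP estimates the barrier at B3LYP-D3(BJ)/def2-SVP for a next step computed alike, 1.2 kcal/mol being the allowance: it held in eight of ten or more of these steps. Taken as it is, this step's barrier at B3LYP/def2-SVP misses the one at B3LYP-D3(BJ)/def2-SVP by 1.7 kcal/mol; with the median added the sum reads 11.4 kcal/mol and misses by 0.2 kcal/mol: within the allowance. The 192 steps counted include this step.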